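Let us start at the reactant end of the path, with both species on the whiteboard and every bond as drawn: `C[C:9](C)=[N+:4]([O-])[O-].CC(=O)C(C)(C)[CH:2]=[O:3]>>CC(=O)C(C)(C)[C@@H:2]([C:9](C)(C)[N+:4](=O)[O-])[O-:3]`.

Take the left-hand species, `C[C:9](C)=[N+:4]([O-])[O-]`. C9 carries two methyl groups and is drawn with a double bond to N4. N4 bears a formal positive charge and two oxygens, and each of these oxygens bears a formal negative charge, so the species as a whole carries one net negative charge. Now the right-hand species, `CC(=O)C(C)(C)[CH:2]=[O:3]`. C2 is the aldehyde carbon: it carries one hydrogen and has a double bond to O3. Its other neighbour is a carbon with two methyl groups and an acetyl group, and that acetyl group is drawn alike on both sides of the arrow.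

The step drawn here, read from left to right, is an addition of a nitronate to an aldehyde, the carbon-carbon step of the Henry reaction.

We read across the arrow. One new bond appears, C9-C2. C9-N4 drops to a single bond, and one of the two bonds from N4 to oxygen rises to a double bond. C2-O3 drops to a single bond. On the right, N4 is the centre of a nitro group, and O3 bears a formal negative charge. C9 has four neighbours there: two methyl carbons, N4 and C2. C2 also has four: O3, its hydrogen, C9 and the carbon with the acetyl group. The drawing carries one net negative charge on each side of the arrow.

We want to follow these atoms along the path, and for that we fix our conventions. Barriers are counted from the complex of the two partners; unless something else is named they are given in electronic energy, in a conductor-like polarizable continuum model of dimethyl sulfoxide, at B3LYP-D3(BJ)/ma-def2-SVP (with p functions on hydrogen); the geometries were optimised in that medium too. Charges are IAO charges and bond orders are Wiberg bond orders in the IAO basis.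

The pair of atoms to watch is C9 and C2. 25% of the way along the stretch of the path in which the bonds change the electronic energy at B3LYP-D3(BJ)/ma-def2-SVP (with p functions on hydrogen) in a conductor-like polarizable continuum model of dimethyl sulfoxide lies 3.8 kcal/mol above the complex of the two partners; C9-C2 measures 2.59 Å (bond order 0.10).

We look at the same pair again, C9 and C2, at a second point. 76% of the way along that stretch the energy lies at 9.8 kcal/mol; C9-C2 measures 2.02 Å (bond order 0.47).

Where does the transition state lie? The transition state is reached at 80% of the stretch of the path in which the bonds change.

How high is it? The calculation gives a barrier of 9.9 kcal/mol at B3LYP-D3(BJ)/ma-def2-SVP (with p functions on hydrogen) in a conductor-like polarizable continuum model of dimethyl sulfoxide, in electronic energy, above the complex of the two partners. Beside that stands a barrier of 10.2 kcal/mol at ωB97M-V/def2-TZVP//B3LYP-D3(BJ)/ma-def2-SVP (with p functions on hydrogen) in a conductor-like polarizable continuum model of dimethyl sulfoxide, in electronic energy, above the complex of the two partners.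

How far has the forming bond C9-C2 come at the transition state? At the transition state the forming bond stands at 65% of its change in bond order; under 40% counts as early and over 60% as late, so it is late; the per cent of the stretch measures something else, the place on the way. The path runs in one stage.

What are the length and the bond order of C9-C2 at the closing point of that stretch? 100% of the way along the stretch of the path in which the bonds change the electronic energy at B3LYP-D3(BJ)/ma-def2-SVP (with p functions on hydrogen) in a conductor-like polarizable continuum model of dimethyl sulfoxide lies 8.5 kcal/mol above the complex of the two partners; C9-C2 measures 1.72 Å (bond order 0.76). The step as a whole carries a reaction energy of 8.2 kcal/mol at B3LYP-D3(BJ)/ma-def2-SVP (with p functions on hydrogen) in a conductor-like polarizable continuum model of dimethyl sulfoxide, in electronic energy, between the minima at the two ends of the path.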